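In `CC(=O)[C:7]1=[CH:8][CH:9]=[CH:4][C:3](C)(C)[S:2]1>>CC(=O)[C:7](/[CH:8]=[CH:9]\[CH:4]=[C:3](C)C)=[S:2]` the groups at the reacting atoms can be read straight off the drawing: two methyl groups sit on C3, the saturated ring carbon, and an acetyl group sits on C7, the ring carbon on the other side of sulfur S2. The step drawn here, read from left to right, is a six-electron ring opening of a 2H-thiopyran, in which the bond from sulfur to the saturated ring carbon breaks, to an open-chain thiocarbonyl compound with a cis middle double bond. The reactant is a six-membered ring of five carbons and one sulfur, with S2 joined to both C3 and C7. Its two ring double bonds are C8-C7 and C4-C9, and C8, C9 and C4 each carry one hydrogen. S2-C3 breaks. S2-C7 rises to a double bond, and C7 becomes a thiocarbonyl carbon bearing the acetyl group. C3-C4 rises to a double bond, and the two methyl groups now stand on an alkene end. C9-C8 rises to a double bond, the cis one of the chain, while C4-C9 and C8-C7 each drop to a single bond. The product is an open chain in which S2 is bonded to C7 alone. Both barriers are electronic energies in the gas phase, counted from the reactant at its lowest located minimum, on geometries from B3LYP-D3(BJ)/def2-SVP. At B3LYP-D3(BJ)/def2-SVP this step's barrier is 23.6 kcal/mol, at B3LYP-D3(BJ)/def2-TZVP 23.8 kcal/mol: a move by +0.2 kcal/mol. In its class the 290 steps computed alike have a median move of +0.3 kcal/mol; eight of ten moves range from +0.1 kcal/mol to +0.7 kcal/mol: this step lies inside that span. Little comes from the class's median move, +0.3 kcal/mol, so look to the allowance; on a next step computed alike the B3LYP-D3(BJ)/def2-SVP barrier and the class's median together estimate the barrier that B3LYP-D3(BJ)/def2-TZVP would give, allowance 0.4 kcal/mol: for eight of ten or more of the counted steps the allowance was enough. With nothing added this step's barriers at B3LYP-D3(BJ)/def2-SVP and at B3LYP-D3(BJ)/def2-TZVP lie 0.2 kcal/mol apart; with the median added the sum reads 23.9 kcal/mol and misses by 0.1 kcal/mol: within the allowance. This step is itself among the 290 steps counted. On the same geometries the more reliable ωB97M-V/def2-TZVP gives this step a barrier of 31.4 kcal/mol.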